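`c1ccc(S/[CH:7]=[CH:4]/[CH:2]=[CH2:1])cc1.FC(F)[CH:3]=[O:9]`

A phenylthio group sits on C7, at one end of the diene chain, and a difluoromethyl group sits on the carbonyl carbon C3: that is what we read off `c1ccc(S/[CH:7]=[CH:4]/[CH:2]=[CH2:1])cc1.FC(F)[CH:3]=[O:9]>>FC(F)[C@@H:3]1[CH2:1][CH:2]=[CH:4][C@H:7](Sc2ccccc2)[O:9]1`. The other end of the chain, C1, is a methylene end, and O9 is the carbonyl oxygen. Two bonds form, C1-C3 and C7-O9, and a ring of six atoms closes. C2-C4 rises to a double bond, while C1-C2, C4-C7 and C3-O9 each drop to a single bond.

The step drawn here, read from left to right, is a hetero-Diels-Alder reaction of a diene with a heterodienophile.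

So we ask how high the climb should be, and how far down the step should lead. The forecaster reasoned that the sulfur lone pair pushes electron density to C1. The forecaster judged that the difluoromethyl group makes C3 strongly electrophilic. The forecaster concluded that the partners are electronically matched, so the barrier should stand beneath that of an unactivated aldehyde with a plain diene. The forecaster argued that two pi bonds are traded for two sigma bonds, so the step should run clearly downhill. The forecaster thought that the sulfur beside the ring oxygen gives extra stabilisation. It expected less release than in an all-carbon ring closure because the carbon-oxygen pi bond is comparatively strong.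

Before any number, we settle our terms: what follows is electronic energy at ωB97M-V/def2-TZVP on geometries from B3LYP-D3(BJ)/def2-SVP in the gas phase, with each barrier counted from the separated molecules, wherever nothing else is named. We start with the bare climb, a 13.2 kcal/mol barrier in electronic energy above the separated molecules at ωB97M-V/def2-TZVP//B3LYP-D3(BJ)/def2-SVP in the gas phase. As to the height of that climb, the blind forecast of 13.0 kcal/mol for the barrier in electronic energy above the separated molecules at ωB97M-V/def2-TZVP//B3LYP-D3(BJ)/def2-SVP in the gas phase came out 0.2 kcal/mol too low, which counts as a hit.

Now we walk through the kinds of energy on the board. Next to the bare figure we write a 15.5 kcal/mol barrier in electronic energy with zero-point energy above the separated molecules at ωB97M-V/def2-TZVP//B3LYP-D3(BJ)/def2-SVP in the gas phase.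

The enthalpy of activation is the heat taken up at constant pressure in carrying the separated molecules to the saddle point. Here we have a 14.4 kcal/mol barrier in enthalpy above the separated molecules at ωB97M-V/def2-TZVP//B3LYP-D3(BJ)/def2-SVP in the gas phase.

Free energy brings a 30.3 kcal/mol barrier in free energy (harmonic, 1 atm) above the separated molecules at ωB97M-V/def2-TZVP//B3LYP-D3(BJ)/def2-SVP in the gas phase. At B3LYP-D3(BJ)/def2-SVP in the gas phase, free energy (harmonic, 1 atm) in place of electronic energy raises the barrier, counted from the separated molecules, by 17.1 kcal/mol. The low modes come next, with a 30.5 kcal/mol barrier in free energy (low modes after Grimme, 1 atm) above the separated molecules at ωB97M-V/def2-TZVP//B3LYP-D3(BJ)/def2-SVP in the gas phase. A change of standard state yields a 28.4 kcal/mol barrier in free energy (harmonic, 1 M) above the separated molecules at ωB97M-V/def2-TZVP//B3LYP-D3(BJ)/def2-SVP in the gas phase. The last entry in this column is a 28.6 kcal/mol barrier in free energy (low modes after Grimme, 1 M) above the separated molecules at ωB97M-V/def2-TZVP//B3LYP-D3(BJ)/def2-SVP in the gas phase.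

We end on where the step leads. The path closes with a reaction energy of -26.9 kcal/mol in electronic energy between the minima at the two ends of the path at ωB97M-V/def2-TZVP//B3LYP-D3(BJ)/def2-SVP in the gas phase. The same two minima carry a reaction energy of -23.0 kcal/mol in electronic energy between the minima at the two ends of the path at B3LYP-D3(BJ)/def2-SVP in the gas phase. The two sides, taken apart, show a reaction energy of -33.2 kcal/mol in electronic energy between the separate, relaxed molecules of the two sides at ωB97M-V/def2-TZVP//B3LYP-D3(BJ)/def2-SVP in the gas phase. The blind forecast of -26.0 kcal/mol for the reaction energy in electronic energy between the separate, relaxed molecules of the two sides at ωB97M-V/def2-TZVP//B3LYP-D3(BJ)/def2-SVP in the gas phase came out 7.2 kcal/mol too high.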